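`CC[C@H:7](C)/[CH:8]=[CH:1]\[CH:5]=[CH2:3]`

H7-C3 has to be made and H7-C7 has to be broken, and you can find the atoms of both bonds in this reaction: `CC[C@H:7](C)/[CH:8]=[CH:1]\[CH:5]=[CH2:3]>>CC/[C:7](C)=[CH:8]\[CH:1]=[CH:5]/[CH3:3]`.

The step drawn here, read from left to right, is a [1,5]-sigmatropic hydrogen shift.

What do you have on the left? An open-chain conjugated diene, with no ring anywhere in it. Read its reacting carbons along the chain as C3, C5, C1, C8, C7. C3 is a methylene end, double-bonded to C5. C5 is joined to C1 by a single bond, and C1 is double-bonded to C8. Each of C5, C1 and C8 bears one hydrogen. Look at the drawn geometry of the C8-C1 double bond: C5 and C7 stand cis across it.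

And what sits at C7? This carbon is a saturated stereocentre with four different groups on it: H7, a methyl group, an ethyl group and the diene chain, attached through C8. H7 therefore starts on one end of a row of five carbons, and C3 is the other end of that row.

Which other bonds have to change? Read them off the two drawings. C5-C3 drops to a single bond, and C8-C1 drops to a single bond. C7-C8 rises to a double bond, and C1-C5 rises to a double bond.

What is new on the right? C3 is now a methyl group, with the former H7 as its third hydrogen. C7 is a stereocentre no more: it bears the methyl and ethyl groups and its one double bond, with the ethyl group cis to C1. The new C1-C5 double bond is drawn cis as well, with C8 and C3 on the same side.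

In this class one molecule passes through the saddle point; level, geometries and harmonic frequencies: B3LYP-D3(BJ)/def2-SVP, gas phase; both barriers count from the reactant at its lowest located minimum.

Added here is the change in zero-point energy, the energy that a molecule's vibrations keep even at absolute zero.

In electronic energy 37.0 kcal/mol, with zero-point energy 34.0 kcal/mol: this reaction's correction comes to -3.0 kcal/mol.

610 reactions of the class are counted: their median correction is -3.0 kcal/mol, and four of five run from -3.5 kcal/mol to -2.4 kcal/mol.

For a further reaction of the class: its electronic barrier less 3.0 kcal/mol, margin 0.6 kcal/mol: enough in at least four of five counted reactions.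

37.0 kcal/mol less 3.0 kcal/mol leaves 34.0 kcal/mol; computed: 34.0 kcal/mol; the gap, 0.0 kcal/mol, lies inside the margin.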